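Take the reactant, `CC(C)[N:4]1[CH2:1][CH2:8][C:5]1=O`, and look first at what sits on the reacting atoms. N4 carries an isopropyl group. Next to it stands C5, which carries the carbonyl oxygen, so the nitrogen and the carbonyl carbon are neighbours inside the ring. C1 and C8 are plain methylene carbons with two hydrogens each. Walk round the ring and you count four atoms: N4, C1, C8 and C5.

As drawn, from left to right, this step is a [2+2] cycloreversion of a beta-lactam to an alkene and an isocyanate.

What has to happen to the bonds? Compare the drawing of the reactant with the two products, `CC(C)[N:4]=[C:5]=O` and `[CH2:1]=[CH2:8]`. C8-C5 breaks and C1-N4 breaks. C8-C1 rises to a double bond, and N4-C5 rises to a double bond. Notice that no new pair of atoms gets bonded: every bond in the products joins two atoms that are already neighbours in the ring. The isopropyl group stays on N4, and the carbonyl oxygen stays on C5. So the ring simply comes apart into two pieces, with C1 and C8 leaving as the alkene.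

Four things are worth asking now. Which ring bond goes when? How many stages does the path have? Where on the path does the saddle point lie? And how high does it stand?

What would you expect from the structures alone? The forecaster reasoned that the lone pair on N4 would supply the electronic push. It reasoned that C1-N4 would be the weaker ring bond and would change first, helped by double-bond character building toward C5. C8-C5 would give way only afterward, as the alkene completes its double bond. The forecaster concluded that the descent from a single transition state would show a distinct second phase, so the path would run in two stages. The transition state should then lie late, close to the geometry of the fragments. The forecaster reasoned that the barrier would have to pay for a carbon-carbon bond and a carbon-nitrogen bond lost in exchange for cumulated double bonds.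

Now let us go to the calculation. Unless something else is named, an energy here is an electronic energy at B3LYP-D3(BJ)/def2-SVP in the gas phase, and a barrier is counted from the minimum at the reactant end of the path. Bond orders are Wiberg bond orders in the IAO basis.

Stop on the way up and keep your eye on the two ring bonds, C8-C5 and C1-N4. 52% into the stretch of the path in which the bonds change, the electronic energy at B3LYP-D3(BJ)/def2-SVP in the gas phase stands at 53.5 kcal/mol above the minimum at the reactant end of the path; C8-C5 is 1.79 Å long (bond order 0.65), C1-N4 is 2.14 Å long (0.48).

Where does the top of the climb lie? The transition state comes at 66% of the stretch of the path in which the bonds change. Now its position, judged from the bonds. The blind forecast that the transition state would be late holds: judged by how far the bond changes have come, the transition state is late.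

How high is that saddle point? It stands at a 57.7 kcal/mol barrier in electronic energy above the minimum at the reactant end of the path at B3LYP-D3(BJ)/def2-SVP in the gas phase. Beside it comes a 59.8 kcal/mol barrier in electronic energy above the minimum at the reactant end of the path at ωB97M-V/def2-TZVP//B3LYP-D3(BJ)/def2-SVP in the gas phase. On the height, the blind forecast of 58.0 kcal/mol for the barrier in electronic energy above the minimum at the reactant end of the path at B3LYP-D3(BJ)/def2-SVP in the gas phase lies 0.3 kcal/mol over the calculated value and counts as a hit.

What about the two ring bonds at the top? At the transition state, C8-C5 is less advanced than C1-N4. Each ring bond also has its own midpoint of change along the path. C1-N4 reaches half of its change at 51% of the stretch of the path in which the bonds change, and C8-C5 reaches half of its change at 63% of that stretch. And the sequence of the two? The blind forecast that C1-N4 would change before C8-C5 along the path has the numbers leaning its way: they put C1-N4 ahead, though not by enough on every measure for a firm call.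

Now for the shape of the whole path. The forecast that the path would run in two stages does not hold: the path runs in one stage.

Go on to the far end of the stretch and look at the same two ring bonds once more, and at the energy beside them. 96% into the stretch of the path in which the bonds change, the electronic energy at B3LYP-D3(BJ)/def2-SVP in the gas phase stands at 44.9 kcal/mol above the minimum at the reactant end of the path; C8-C5 is 2.28 Å long (bond order 0.08), C1-N4 is 2.37 Å long (0.03). Note that the point at 96% of that stretch is not the path's end: its energy stands 31.0 kcal/mol above the minimum at the product end of the path. The calculation gives a reaction energy of 13.9 kcal/mol in electronic energy between the minima at the two ends of the path at B3LYP-D3(BJ)/def2-SVP in the gas phase.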